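I start with what is drawn. The reactant is `C[CH:2]1[O:1]N[C:8](=O)[CH:3]1C`. It is a ring of five atoms: O1, a nitrogen, the carbonyl carbon C8, C3 and C2. C2 carries a methyl group and is bonded to O1. C3 carries a methyl group too and is bonded to C8. The nitrogen sits between O1 and C8 and keeps both of its ring neighbours throughout.

Now the products. One is the alkene `C/[CH:2]=[CH:3]\C`, with the two methyl groups on C2 and C3. The other is `O=[C:8]1N[O:1]1`, a ring of three atoms made of C8, the nitrogen and O1, with the carbonyl oxygen still on C8.

I commit to the bond list. C2-O1 breaks. C3-C8 breaks. That frees the two carbons from the rest. C2-C3 rises to a double bond. C8-O1 forms, and it closes the small ring across the nitrogen. At the saddle point the reacting atoms O1, C2, C3 and C8 form a ring of four atoms.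

What is open? How high is the barrier for taking the ring apart this way? And how does that number read at each of the other levels, when the saddle point and the minima on both sides stay as they were optimised?

I need a convention before any energy: what follows is electronic energy at B3LYP-D3(BJ)/def2-SVP in the gas phase wherever nothing else is named, with each barrier counted from the minimum at the reactant end of the path.

I take the geometry's own level as the reference. There the calculation finds a barrier in electronic energy above the minimum at the reactant end of the path at B3LYP-D3(BJ)/def2-SVP in the gas phase that comes to 81.7 kcal/mol. For the two ends of the path it gives a reaction energy of 47.6 kcal/mol in electronic energy between the minima at the two ends of the path at B3LYP-D3(BJ)/def2-SVP in the gas phase.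

Next I keep the basis set and take the level that lacks the dispersion term. The single points yield a barrier in electronic energy above the minimum at the reactant end of the path at B3LYP/def2-SVP//B3LYP-D3(BJ)/def2-SVP in the gas phase that comes to 81.3 kcal/mol. As for the shift, going from B3LYP-D3(BJ)/def2-SVP to B3LYP/def2-SVP//B3LYP-D3(BJ)/def2-SVP, in electronic energy in the gas phase, moves the barrier, counted from the minimum at the reactant end of the path, by 0.4 kcal/mol, which counts as about the same. The ends of the path are linked by a reaction energy of 45.4 kcal/mol in electronic energy between the minima at the two ends of the path at B3LYP/def2-SVP//B3LYP-D3(BJ)/def2-SVP in the gas phase.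

Now I turn to the two levels with the other basis set. I get a barrier in electronic energy above the minimum at the reactant end of the path at M06-2X/def2-TZVP//B3LYP-D3(BJ)/def2-SVP in the gas phase that comes to 83.4 kcal/mol. Against the reference, going from B3LYP-D3(BJ)/def2-SVP to M06-2X/def2-TZVP//B3LYP-D3(BJ)/def2-SVP, in electronic energy in the gas phase, raises the barrier, counted from the minimum at the reactant end of the path, by 1.7 kcal/mol. Beside it stands a reaction energy of 46.2 kcal/mol in electronic energy between the minima at the two ends of the path at M06-2X/def2-TZVP//B3LYP-D3(BJ)/def2-SVP in the gas phase.

One level is left. Its single points come with a reaction energy of 46.2 kcal/mol in electronic energy between the minima at the two ends of the path at ωB97M-V/def2-TZVP//B3LYP-D3(BJ)/def2-SVP in the gas phase. For the saddle point they return a barrier in electronic energy above the minimum at the reactant end of the path at ωB97M-V/def2-TZVP//B3LYP-D3(BJ)/def2-SVP in the gas phase that comes to 82.3 kcal/mol. Set against the reference, going from B3LYP-D3(BJ)/def2-SVP to ωB97M-V/def2-TZVP//B3LYP-D3(BJ)/def2-SVP, in electronic energy in the gas phase, moves the barrier, counted from the minimum at the reactant end of the path, by 0.6 kcal/mol, which counts as about the same.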